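On the board we have `C1CC1/[CH:1]=[S+:5]/[O-:6]` and `FC(F)(F)[C:3]#[CH:9]`. C1 carries a cyclopropyl group and one hydrogen and is doubly bonded to S5, which bears O6; as drawn, S5 is positive and O6 negative. In the alkyne the two carbons differ: C3 carries the trifluoromethyl group, and C9 carries only a hydrogen.

We see a fork, and both branches join C1 and O6 to the two alkyne carbons. On the substituted carbon at carbon path, `C1CC1/[CH:1]=[S+:5]/[O-:6].FC(F)(F)[C:3]#[CH:9]>>FC(F)(F)[C:3]1=[CH:9][O:6][S:5][C@@H:1]1C1CC1`, C1-C3 forms and O6-C9 forms, giving `FC(F)(F)C1=COS[C@@H]1C1CC1`. On the substituted carbon at oxygen path, `C1CC1/[CH:1]=[S+:5]/[O-:6].FC(F)(F)[C:3]#[CH:9]>>FC(F)(F)[C:3]1=[CH:9][C@@H:1](C2CC2)[S:5][O:6]1`, C1-C9 forms and O6-C3 forms, giving `FC(F)(F)[C:3]1=[CH:9][C@@H:1](C2CC2)[S:5][O:6]1`. Each product is a five-membered ring holding S5 and O6 side by side, and in each C1-S5 drops to a single bond and C3-C9 drops from a triple to a double bond. Where C1 bonds to C3, the cyclopropyl group and the trifluoromethyl group stand on neighbouring ring atoms; where C1 bonds to C9, C9 stands between them.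

What would one expect from these structures alone? The forecaster reasoned that the trifluoromethyl group would polarize the triple bond and leave C9 as the accepting end. It thought that C3 would be shielded by that group. The forecaster argued that the cyclopropyl group would make C1 the nucleophilic end, a premise that is probably mistaken, since in a sulfine like this one that end is usually the oxygen. From that premise it reasoned that C1 would pair with C9 and that O6 would close onto C3. The forecaster judged that joining C1 to C3 would put the two groups on directly bonded ring atoms and would ask C1 to attack the less accepting carbon. The forecaster expected that the substituted carbon at oxygen path would have the lower barrier, and it guessed a definite size for the gap.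

Energies are given in electronic energy at ωB97M-V/def2-TZVP//B3LYP-D3(BJ)/def2-SVP in the gas phase, unless something else is named, and a barrier is counted from the separated molecules. The blind forecast that the substituted carbon at oxygen path would have the lower barrier does not hold: the barrier in electronic energy above the separated molecules at ωB97M-V/def2-TZVP//B3LYP-D3(BJ)/def2-SVP in the gas phase on the substituted carbon at carbon path, 16.5 kcal/mol, is lower than that on the substituted carbon at oxygen path, 18.9 kcal/mol. Turning to the gap itself, the blind forecast of 3.5 kcal/mol for the gap by which the substituted carbon at oxygen path would lie below the other, both barriers taken in electronic energy above the separated molecules at ωB97M-V/def2-TZVP//B3LYP-D3(BJ)/def2-SVP in the gas phase, came out 5.9 kcal/mol too large.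

Now we follow each path to its transition state, where the reacting atoms form a ring of five atoms in both. Charges are IAO charges and bond orders are Wiberg bond orders in the IAO basis, at B3LYP-D3(BJ)/def2-SVP. We look at the two new bonds on each path in turn. C1-C3 stands at 26% of its change in bond order at the transition state of the substituted carbon at carbon path, and O6-C9 stands at 31% of its change in bond order. On the other path, C1-C9 stands at 31% of its change in bond order at the transition state of the substituted carbon at oxygen path, and O6-C3 stands at 27% of its change in bond order. The transition state is early in both paths.

Putting the two barriers next to each other, we see that the barrier in electronic energy above the separated molecules at ωB97M-V/def2-TZVP//B3LYP-D3(BJ)/def2-SVP in the gas phase of the substituted carbon at oxygen path lies 2.4 kcal/mol above that of the substituted carbon at carbon path. The substituted carbon at carbon path is favoured over the substituted carbon at oxygen path, of the paths computed.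

What tells the two saddle points apart? The two paths are about the same in the charge on C1 and the charge on O6, all at the transition state. Next come the alkyne carbons. Where C3 meets C1 and C9 meets O6, we find a charge of -0.19 e on C3 at the transition state of the substituted carbon at carbon path beside a charge of -0.06 e on C9. Where C9 meets C1 and C3 meets O6, we find a charge of -0.22 e on C9 at the transition state of the substituted carbon at oxygen path beside a charge of -0.02 e on C3.

Now we turn to the two ring products. The reaction energy in electronic energy between the separate, relaxed molecules of the two sides at ωB97M-V/def2-TZVP//B3LYP-D3(BJ)/def2-SVP in the gas phase on the substituted carbon at carbon path, -60.3 kcal/mol, is lower than that on the substituted carbon at oxygen path, -56.5 kcal/mol. One last question is how the two barriers look at the level used for the geometries. The barrier in electronic energy above the separated molecules at B3LYP-D3(BJ)/def2-SVP in the gas phase on the substituted carbon at carbon path, 5.7 kcal/mol, is lower than that on the substituted carbon at oxygen path, 9.6 kcal/mol.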